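`C[CH:1]=[N+:5]=[N-:9].FC(F)(F)[N:3]=[CH2:8]`

Two bonds have to be made in this step: C1-C8 and N9-N3. Both join one molecule to the other, C1 of the diazo compound to C8 of the imine, and the terminal N9 of the diazo chain to N3. Alongside them, C1-N5 drops to a single bond and C8-N3 drops to a single bond. Here is the whole thing as drawn, so I can read it off again later: `C[CH:1]=[N+:5]=[N-:9].FC(F)(F)[N:3]=[CH2:8]>>C[C@H:1]1[N:5]=[N:9][N:3](C(F)(F)F)[CH2:8]1`. As drawn, from left to right, this step is a 1,3-dipolar cycloaddition of a diazo compound to an imine.

Going through the left side: in the diazo compound, C1 carries a methyl group and one hydrogen, and the chain runs C1, N5, N9, with the formal plus charge on N5 and the formal minus charge on N9. In the imine, N3 carries the trifluoromethyl group and C8 is a methylene end. On the right side those formal charges are gone. C1, N5, N9, N3 and C8 make up one five-membered ring, with the methyl group still on C1 and the trifluoromethyl group still on N3. As drawn, the ring has a double bond between N5 and N9, and C1 is a stereocentre.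

Now the path, read from the reactant end. What follows is electronic energy at B3LYP-D3(BJ)/def2-SVP in the gas phase wherever nothing else is named, with each barrier counted from the complex of the two partners. Bond orders are Wiberg bond orders in the IAO basis and charges are IAO charges.

The atoms to watch are C1 and C8, then N9 and N3. 25% into the stretch of the path in which the bonds change, the electronic energy at B3LYP-D3(BJ)/def2-SVP in the gas phase stands at 6.5 kcal/mol above the complex of the two partners; C1-C8 is 2.23 Å long (bond order 0.28), N9-N3 is 2.54 Å long (0.11).

With those four atoms in view, where does the transition state lie? The transition state comes at 36% of the stretch of the path in which the bonds change. Judged by how far the bond changes have come, the transition state is early.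

How high is the barrier to closing C1-C8 and N9-N3? The calculation gives an 8.0 kcal/mol barrier in electronic energy above the complex of the two partners at B3LYP-D3(BJ)/def2-SVP in the gas phase. Beside it stands an 8.2 kcal/mol barrier in electronic energy above the complex of the two partners at ωB97M-V/def2-TZVP//B3LYP-D3(BJ)/def2-SVP in the gas phase.

Do C1-C8 and N9-N3 change at the same time, or one after the other? Along the path C1-C8 changes before N9-N3. In numbers, C1-C8 reaches half of its change at 38% of the stretch of the path in which the bonds change, and N9-N3 reaches half of its change at 67% of that stretch. The path runs in one stage.

Now C1-C8 and N9-N3 once again. 76% into the stretch of the path in which the bonds change, the electronic energy at B3LYP-D3(BJ)/def2-SVP in the gas phase stands at 8.8 kcal/mol below the complex of the two partners; C1-C8 is 1.58 Å long (bond order 0.93), N9-N3 is 1.86 Å long (0.65). At 76% of that stretch the path is not yet at its end: the energy there lies 15.4 kcal/mol above the minimum at the product end of the path. The step has a reaction energy of -24.2 kcal/mol in electronic energy between the minima at the two ends of the path at B3LYP-D3(BJ)/def2-SVP in the gas phase.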